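Exam question: how high is the barrier of the step `C/[C:6]([CH3:5])=[O+:8]/[O-:7]>>C[C:6](=[CH2:5])[O:8][OH:7]`, and how far does that barrier differ from level to level on the same set of optimised structures?

Answer. C6 carries two methyl groups, and C5 is the carbon of one of them, with H5 among its hydrogens. C6 is also double-bonded to O8, which bears the formal positive charge, and O8 is bonded to the end oxygen O7, which bears the formal negative charge. Reading the two sides against each other, H5-O7 forms and H5-C5 breaks. C5-C6 rises to a double bond, which leaves a methylene end at C5, and C6-O8 drops to a single bond. The second methyl group stays on C6, the two oxygens stay bonded to each other, and the product carries no formal charges. As drawn, from left to right, this step is a 1,4-shift of a hydrogen from the syn alkyl group of a carbonyl oxide to its end oxygen.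

The saddle point of this step and the minima on both sides were optimised at B3LYP-D3(BJ)/def2-SVP, and every other level here is a single point on those structures. Three things are open. What barrier does the level of the optimisation give? What do the other levels give on the same structures? And how large is each shift against the level of the optimisation? Throughout, the level is B3LYP-D3(BJ)/def2-SVP in the gas phase and the energies are given in electronic energy, unless something else is named; a barrier is counted from the reactant at its lowest located minimum.

This step has a barrier in electronic energy above the reactant at its lowest located minimum at B3LYP-D3(BJ)/def2-SVP in the gas phase that comes to 16.2 kcal/mol. Two single points stand beside it. Next comes a barrier in electronic energy above the reactant at its lowest located minimum at B3LYP/def2-SVP//B3LYP-D3(BJ)/def2-SVP in the gas phase that comes to 16.2 kcal/mol. The last of the series is a barrier in electronic energy above the reactant at its lowest located minimum at B3LYP/6-31G(d)//B3LYP-D3(BJ)/def2-SVP in the gas phase that comes to 19.0 kcal/mol.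

Now the two ends of the path. In the product H5 sits on oxygen, and the formal charges of the reactant are gone. What energy separates the two sides at each level? The calculation puts it at a reaction energy of -14.9 kcal/mol in electronic energy between the separate, relaxed molecules of the two sides at B3LYP-D3(BJ)/def2-SVP in the gas phase. Beside it stands a reaction energy of -14.9 kcal/mol in electronic energy between the separate, relaxed molecules of the two sides at B3LYP/def2-SVP//B3LYP-D3(BJ)/def2-SVP in the gas phase. The remaining single point gives a reaction energy of -11.1 kcal/mol in electronic energy between the separate, relaxed molecules of the two sides at B3LYP/6-31G(d)//B3LYP-D3(BJ)/def2-SVP in the gas phase.

That leaves the shifts of the barrier, in the same order of levels. What does the dispersion term do to it? At B3LYP-D3(BJ)/def2-SVP, in electronic energy, the D3(BJ) dispersion term moves the barrier, counted from the reactant at its lowest located minimum, by 0.1 kcal/mol, which counts as about the same. And what of the remaining single point? In electronic energy in the gas phase, the change from B3LYP-D3(BJ)/def2-SVP to B3LYP/6-31G(d)//B3LYP-D3(BJ)/def2-SVP raises the barrier, counted from the reactant at its lowest located minimum, by 2.9 kcal/mol.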